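`CC(C)/[CH:5]=[S+:1]/[O-:9].C[C:8]#[C:7]CC#N`

One group separates these two reactions: the group on C5, isopropyl in `CC(C)/C=[S+]/[O-]` and 4-chlorophenyl in `[O-]/[S+]=C/c1ccc(Cl)cc1`. Each of these molecules meets the same alkyne, `C[C:8]#[C:7]CC#N`, with a methyl group on C8 and a cyanomethyl group on C7. Drawn with labels, the isopropyl reaction is `CC(C)/[CH:5]=[S+:1]/[O-:9].C[C:8]#[C:7]CC#N>>CC(C)[C@@H:5]1[S:1][O:9][C:8](C)=[C:7]1CC#N` and the 4-chlorophenyl reaction is `Clc1ccc(/[CH:5]=[S+:1]/[O-:9])cc1.C[C:8]#[C:7]CC#N>>C[C:8]1=[C:7](CC#N)[C@@H:5](c2ccc(Cl)cc2)[S:1][O:9]1`. Two bonds form in each, C5-C7 and O9-C8, and a ring of five atoms closes through C5, S1, O9, C8 and C7. C5-S1 drops to a single bond, and C7-C8 goes from the triple bond of the alkyne to the double bond of the ring. The changed group sits directly on C5, an atom that gains a bond; O9, which also gains one, is separated from C5 by S1.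

What does this one change do to the barrier? For the energies, here the level is ωB97M-V/def2-TZVP//B3LYP-D3(BJ)/def2-SVP in the gas phase, energies are told in electronic energy and a barrier is measured from the separated molecules, save where something else is named. In the calculation, from the isopropyl member to the 4-chlorophenyl member the barrier in electronic energy above the separated molecules at ωB97M-V/def2-TZVP//B3LYP-D3(BJ)/def2-SVP in the gas phase goes down by 4.4 kcal/mol, from 21.3 kcal/mol to 16.9 kcal/mol.

For the bonds and atoms at the transition state, charges are IAO charges and bond orders are Wiberg bond orders in the IAO basis, at B3LYP-D3(BJ)/def2-SVP. How far has C5-C7 come, on the carbon that carries the changed group? How far has O9-C8 come, across the ring? And what charge sits on each of the four atoms that take new bonds, C5, O9, C7 and C8? As for its place on the path, the transition state is early in both members. The two members are about the same in the share of its change in bond order that C5-C7 has made, the share of its change in bond order that O9-C8 has made, the charge on C5, the charge on O9, the charge on C7 and the charge on C8, all at the transition state.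

Where does each step end? Both end in the ring drawn above. On the energy of the whole step, the calculation shows that the reaction energy in electronic energy between the separate, relaxed molecules of the two sides at ωB97M-V/def2-TZVP//B3LYP-D3(BJ)/def2-SVP in the gas phase for the isopropyl member, -55.3 kcal/mol, and that for the 4-chlorophenyl member, -55.5 kcal/mol, are about the same. A last look at the barrier uses the method behind the optimised structures: the barrier in electronic energy above the separated molecules at B3LYP-D3(BJ)/def2-SVP in the gas phase for the isopropyl member, 10.9 kcal/mol, is higher than that for the 4-chlorophenyl member, 7.1 kcal/mol.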